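In the reactant `C=CCc1ccc(OCc2cn(-c3cccc(C#N)c3)nn2)c(OC[CH:2]=[CH2:8])[c:3]1`, the radical centre C3 is a carbon of the arene, flanked by the ring carbon that bears the allyloxy group and the ring carbon that bears the second allyl group. Within the allyloxy group, C2 is the inner alkene carbon, joined through a methylene group to the ether oxygen, and C8 is the terminal methylene end. The product is `C=CCc1ccc(OCc2cn(-c3cccc(C#N)c3)nn2)c2[c:3]1[C@@H:2]([CH2:8])CO2`. Between the two structures, C2-C3 forms and C8-C2 becomes a single bond. In the product, C8 stands outside the new ring and carries the radical. The change drawn is an attack of an aryl radical on an allyl group that closes a five-membered ring. How far apart are C2 and C3 in the transition structure, and what has become of the C8-C2 distance there? The transition state has C2-C3 measuring 2.32 Å at the transition state and a C8-C2 distance of 1.34 Å at the saddle. For comparison stand a C8-C2 distance of 1.32 Å at the path's reactant end and a C8-C2 distance of 1.48 Å at the product end of the path. The new bond comes to a C2-C3 distance of 1.53 Å at the end of the path. What is the barrier, and where does the step finish in energy? For the energies, gas-phase electronic energy is meant, counted from the reactant-side minimum. A neural network potential named OrbMol v2 yielded energies and coordinates. The computation shows a barrier of 2.4 kcal/mol. Closure of the ring comes with a -33.9 kcal/mol reaction energy, between the path's two minima. The barrier rests on one starting conformer. The potential was built to copy ωB97M-V with def2-TZVPD.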